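Start with the groups that sit at the reacting atoms as drawn, in `C=[CH2:5].C=C[NH:4][CH:8]=O>>C=[CH:5][CH:8]=O.C=C[NH2:4]`: a vinyl group and the formyl carbon C8 on N4, a double-bonded oxygen on C8, a methylene end on C5. Sorted by what happens to the bonds, this step stands with steps that start from two molecules, from a public data set, recomputed at one level, in which likewise a carbon-carbon bond forms, a hydrogen-nitrogen bond forms, a carbon-hydrogen bond breaks and a carbon-nitrogen bond breaks. The class takes in which changing bonds share an atom and leaves out all else in a structure; in size the members go up to 10 non-hydrogen atoms.

What are the two molecules? One is ethene, with C5 as one of its two carbons, and C5 carries H5 and a second hydrogen. The other is a formamide with a vinyl group on its nitrogen: N4 also carries one hydrogen, and C8 carries one hydrogen of its own. Which atoms pair up? C5 pairs with C8, and H5 pairs with N4. What changes between them? C8-C5 forms and N4-H5 forms; H5-C5 breaks and N4-C8 breaks. At the saddle point the reacting atoms C5, H5, N4 and C8 form a ring of four atoms. And what do you have on the right? C5 now bears C8 in place of H5, and that molecule is propenal; N4 now bears the former H5 in place of C8, and that molecule is vinylamine.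

The two barriers are taken from the separated molecules; one level serves throughout, B3LYP-D3(BJ)/def2-SVP, for geometries and harmonic frequencies too; free energies are for ideal gases at 1 atm each, 298.15 K; in this class two molecules meet at the saddle point. Zero-point energy, thermal enthalpy and entropy all change on the way up; the first two changes, and minus the temperature times the third, make the electronic barrier a free energy of activation. This step's barrier is 73.3 kcal/mol in electronic energy and 81.1 kcal/mol in free energy: a correction of +7.8 kcal/mol. By itself the entropy term is +10.8 kcal/mol: two molecules that moved freely are one unit at the saddle point, and that motion is now vibration. Four in five of 130 counted steps of the class show a correction from +8.3 kcal/mol to +11.2 kcal/mol, median +9.7 kcal/mol; this step's correction lies under that range. With 9.7 kcal/mol added, the electronic barrier met the barrier in free energy within 1.5 kcal/mol in at least four of five counted steps; the same serves for a further step of the class. Checked on this step itself: 83.0 kcal/mol from the rule, 81.1 kcal/mol from the calculation, a distance of 1.9 kcal/mol, outside the margin.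

How often such an estimate holds was counted on some computed cases of the class; for further cases it may hold less often.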